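How high is the barrier on each of the four paths by which the diene `C=CC(=C)Br` can add to the aldehyde `O=Cc1cccc(F)c1`, and how do their transition states compare?

The labelled diene is `Br[C:3]([CH:7]=[CH2:9])=[CH2:4]`: the bromine stands on the inner carbon C3, which also carries the methylene end C4 and the vinyl unit of C7 and C9. The labelled aldehyde is `Fc1cccc([CH:1]=[O:8])c1`: the carbonyl carbon C1 bears a hydrogen and a fluorinated phenyl ring, and it is double-bonded to O8. The diene offers two ends, C4 beside the bromine-bearing carbon and C9 at the end of the vinyl unit, and the carbonyl offers C1 and O8.

Two pairings are possible. The paths named meta join C4 to C1 and C9 to O8, as in `Br[C:3]([CH:7]=[CH2:9])=[CH2:4].Fc1cccc([CH:1]=[O:8])c1>>Fc1cccc([C@@H:1]2[CH2:4][C:3](Br)=[CH:7][CH2:9][O:8]2)c1`. The paths named para join C9 to C1 and C4 to O8, as in `Br[C:3]([CH:7]=[CH2:9])=[CH2:4].Fc1cccc([CH:1]=[O:8])c1>>Fc1cccc([C@H:1]2[CH2:9][CH:7]=[C:3](Br)[CH2:4][O:8]2)c1`. Two bonds form on every path. On the meta paths, C3-C7 rises to a double bond, while C4-C3, C7-C9 and C1-O8 each drop to a single bond, and the para paths change these same bonds. The ring drawn in the products has six atoms, and the bromine stays on C3: in the meta product `Fc1cccc([C@@H:1]2[CH2:4][C:3](Br)=[CH:7][CH2:9][O:8]2)c1` C3 stands one carbon away from C1, and in the para product `Fc1cccc([C@H:1]2[CH2:9][CH:7]=[C:3](Br)[CH2:4][O:8]2)c1` it stands one carbon away from O8. Each pairing then splits by name into an endo and an exo path: the endo meta path leads to `Fc1cccc([C@H]2CC(Br)=CCO2)c1` and the exo para path to `Fc1cccc([C@@H]2CC=C(Br)CO2)c1`, while the two products named above belong to the exo meta and endo para paths. Within each pairing the endo and exo products are drawn as mirror images, but the hand drawn is arbitrary, since each path gives both enantiomers.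

From the structures alone one would expect C1 to be the electrophilic end of the carbonyl. The forecaster reasoned that the carbon-carbon bond would form ahead of the carbon-oxygen bond and that cationic character would spread over the three diene carbons left unbonded. It reasoned that on the meta paths C3 would stand at the terminus of that charge and that a bromine lone pair could donate into it. On the para paths C3 would stand at the central position and would only withdraw inductively. The forecaster thought that the aryl ring would gain attraction over the diene in the endo arrangement and that this attraction should outweigh its cost. The forecaster expected that the endo meta path would have the lowest barrier, with the exo meta path next and then the endo and exo para paths.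

Energies are given in electronic energy at ωB97M-V/def2-TZVP//B3LYP-D3(BJ)/def2-SVP in the gas phase and a barrier is counted from the separated molecules, unless something else is named. Concerning the four paths, the blind forecast that the barriers would rise in the order the endo meta path, the exo meta path, the endo para path and the exo para path holds as far as the calculation tells them apart: in rising order of the barrier in electronic energy above the separated molecules at ωB97M-V/def2-TZVP//B3LYP-D3(BJ)/def2-SVP in the gas phase: the endo meta path, 23.6 kcal/mol; the exo meta path, 25.6 kcal/mol, and the endo para path, 26.0 kcal/mol, about the same; the exo para path, 27.8 kcal/mol.

Now to the transition states, where the reacting atoms form a ring of six atoms on every path. The bond orders are of Wiberg's kind, in the IAO basis, at B3LYP-D3(BJ)/def2-SVP. C4-C1 has covered 45% of the way to its product bond order at the transition state of the exo meta path, and C9-O8 has covered 42% of the way to its product bond order. The two forming bonds have made 43% of their change in bond order on average, with a synchronicity of 0.96 at the transition state of the exo meta path. The para pairing comes next: C9-C1 has covered 44% of the way to its product bond order at the transition state of the endo para path, and C4-O8 has covered 43% of the way to its product bond order. At the transition state of the endo para path, C9-C1 and C4-O8 are about equally far along, with a synchronicity of 1.00 at the transition state of the endo para path. Back on the meta bonds, C4-C1 has covered 45% of the way to its product bond order at the transition state of the endo meta path, and C9-O8 has covered 42% of the way to its product bond order. The two forming bonds have made 44% of their change in bond order on average, with a synchronicity of 0.96 at the transition state of the endo meta path. On the remaining path, C9-C1 has covered 42% of the way to its product bond order at the transition state of the exo para path, and C4-O8 has covered 45% of the way to its product bond order. At the transition state of the exo para path, C4-O8 and C9-C1 are about equally far along, with a synchronicity of 0.97 at the transition state of the exo para path. As for the position along the path, the transition state is central in all four paths.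

For the meta pair, the endo meta path is favoured over the exo meta path, of the paths computed. In numbers, the barrier in electronic energy above the separated molecules at ωB97M-V/def2-TZVP//B3LYP-D3(BJ)/def2-SVP in the gas phase of the exo meta path lies 2.0 kcal/mol above that of the endo meta path. Turning to the para pairing, the barrier in electronic energy above the separated molecules at ωB97M-V/def2-TZVP//B3LYP-D3(BJ)/def2-SVP in the gas phase of the endo para path lies 2.4 kcal/mol above that of the endo meta path. For its exo member, the barrier in electronic energy above the separated molecules at ωB97M-V/def2-TZVP//B3LYP-D3(BJ)/def2-SVP in the gas phase of the exo para path lies 4.2 kcal/mol above that of the endo meta path. Across the series the barriers span a range of 4.2 kcal/mol between the lowest and the highest value of the barrier in electronic energy above the separated molecules at ωB97M-V/def2-TZVP//B3LYP-D3(BJ)/def2-SVP in the gas phase in the series. For comparison there are a barrier on the exo meta path of 20.4 kcal/mol in electronic energy above the separated molecules at B3LYP-D3(BJ)/def2-SVP in the gas phase and a barrier on the endo para path of 20.6 kcal/mol in electronic energy above the separated molecules at B3LYP-D3(BJ)/def2-SVP in the gas phase. Beside them stand a barrier on the endo meta path of 18.3 kcal/mol in electronic energy above the separated molecules at B3LYP-D3(BJ)/def2-SVP in the gas phase and a barrier on the exo para path of 22.5 kcal/mol in electronic energy above the separated molecules at B3LYP-D3(BJ)/def2-SVP in the gas phase. Finally, from the starting molecules to the products, in rising order of the reaction energy in electronic energy between the separate, relaxed molecules of the two sides at ωB97M-V/def2-TZVP//B3LYP-D3(BJ)/def2-SVP in the gas phase: the endo meta path, -26.0 kcal/mol, and the exo meta path, -26.0 kcal/mol, and the endo para path, -25.7 kcal/mol, and the exo para path, -25.7 kcal/mol, about the same.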